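Bonds to be made and broken in `O=[C:2]1[CH2:8][CH:5]=[CH:1][C@@H:7](c2c(F)c(F)c(F)c(F)c2F)[O:4]1>>O=[C:2]=[O:4].Fc1c(F)c(F)c(/[CH:7]=[CH:1]/[CH:5]=[CH2:8])c(F)c1F`: C8-C2 breaks and C7-O4 breaks. The step drawn here, read from left to right, is a retro-hetero-Diels-Alder loss of carbon dioxide from a 3,6-dihydro-2-pyranone to a diene.

Now the structures, atom by atom, for later me. The reactant, `O=[C:2]1[CH2:8][CH:5]=[CH:1][C@@H:7](c2c(F)c(F)c(F)c(F)c2F)[O:4]1`, has one six-membered ring holding the ester group, and going round it the atoms are C2, C8, C5, C1, C7 and O4. C2 is the carbonyl carbon: it holds an unlabelled oxygen outside the ring by a double bond, and it has single bonds to the ring oxygen O4 and to C8. C8 is a ring methylene with two hydrogens and no other group. C5 and C1 are the two alkene carbons, each with one hydrogen, and C8 sits on C5. C7 is the ring carbon between C1 and O4. It carries one hydrogen and a pentafluorophenyl group, with fluorine on all five free positions of that aryl ring, and it is a stereocentre as drawn.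

So the one substituent other than hydrogen on the carbon chain stands on C7, directly at a breaking bond, and it is also next to the alkene carbon C1. The two ortho fluorines of the aryl ring are the fluorines closest to C7. On the other breaking bond, C2 has its carbonyl oxygen and C8 only hydrogens.

On the product side, carbon dioxide, `O=[C:2]=[O:4]`, is built from C2, O4 and the carbonyl oxygen. O4-C2 rises to a double bond, and C2 ends up with two double bonds to oxygen. The diene, `Fc1c(F)c(F)c(/[CH:7]=[CH:1]/[CH:5]=[CH2:8])c(F)c1F`, is the four-carbon chain C7, C1, C5, C8, with the aryl group still on C7 and C8 now a methylene end. C8-C5 rises to a double bond, C1-C7 rises to a double bond, and C5-C1 drops to a single bond. The C1-C7 double bond is drawn trans, and the stereocentre at C7 is gone.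

Bookkeeping: six bonds change, two of them break, four change order, and no bond forms between atoms that were unbonded in the reactant. One ring opens and two molecules leave it.

At B3LYP-D3(BJ)/def2-SVP in the gas phase: electronic energies, counted from the minimum at the reactant end of the path; a bond's progress is the share made of its change in Wiberg bond order between the path's two ends. This step's barrier is 33.4 kcal/mol and its reaction energy -4.6 kcal/mol. At the saddle point C8-C2 measures 1.73 Å (bond order 0.66) and C7-O4 measures 2.20 Å (bond order 0.26). The 409 steps of its class, computed alike, have a median of 53% for how far the two breaking bonds have come at the saddle point, and eight of ten lie between 50% and 56%; here it is 52% on the mean: this step lies inside that span. Up to a reaction energy of -0.4 kcal/mol, their median, these steps make up the half with the lower reaction energies, with saddle points at a median of 53%; the other half at 54%: within a point of each other: in this class the two halves do not part; this step is of the half with the lower reaction energies. From class to class: of the 87 classes computed alike, the third whose median reaction energies are the most downhill (-107.9 kcal/mol to -31.5 kcal/mol) has its classes' saddle points at a median of 27%, the middle third 39%, the third at the uphill end (-9.5 kcal/mol to +39.7 kcal/mol) 51%; this step's class, at -0.4 kcal/mol, is of the last third; for related steps textbooks know this direction, the more downhill the earlier the saddle point, as the Hammond postulate. Over the steps of this step's class the bond in C8-C2's place is the further along at the saddle point in 0 of every 100, the one in C7-O4's place in 100; in 0 the two are level or no call can be made; in this step C7-O4 is the further along. In this step's class the bonds have come within 3 points of the class's median in eight of ten or more of the steps: so much to allow for on a next step of the class. For steps of this kind the more reliable ωB97M-V/def2-TZVP puts the barrier about 6 kcal/mol higher than B3LYP-D3(BJ)/def2-SVP does, which would make it about 39 kcal/mol for this step.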